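Two bonds have to be made in `c1ccc([C:2]#[N+:4][CH2-:3])cc1.c1coc([C:9]#[CH:6])n1>>c1ccc([C:2]2=[N:4][CH2:3][CH:6]=[C:9]2c2ncco2)cc1`: C2-C9 and C3-C6; no bond of either reactant is drawn as cut. The step drawn here, read from left to right, is a 1,3-dipolar cycloaddition of a nitrile ylide to an alkyne. The ylide is a three-atom chain of C2, N4 and C3, with a phenyl group on C2. A triple bond joins C2 and N4; N4 bears the formal positive charge, and C3, a methylene end, bears the formal negative charge. The alkyne is a terminal one, with its triple bond between C9 and C6. C6 carries one hydrogen, and C9 carries an oxazole ring, attached through the ring carbon that lies between the oxygen and the nitrogen of that ring. The product is a neutral molecule built on a five-membered ring of four carbons and one nitrogen. Within this ring, C2 is bonded to N4, N4 to C3, C3 to C6, C6 to C9, and C9 to C2. The new bond C2-C9 joins the carbon bearing the phenyl group to the carbon bearing the oxazole ring. The new bond C3-C6 joins the methylene end of the ylide to the hydrogen-bearing end of the alkyne. C9-C6 is a double bond on the product side, and the carbon-nitrogen triple bond of the ylide is a carbon-nitrogen double bond there. Neither formal charge of the ylide remains in the product. Reaction energies are differences between the separate, relaxed molecules of the two sides; one set of geometries, optimised at B3LYP-D3(BJ)/def2-SVP, serves both levels; the comparison is of electronic energies in the gas phase. At B3LYP-D3(BJ)/def2-SVP this step's reaction energy is -94.6 kcal/mol; at B3LYP-D3(BJ)/def2-TZVP it is -87.8 kcal/mol; that is a shift of +6.8 kcal/mol. For this class (296 counted steps), shifts run from +5.1 kcal/mol to +6.4 kcal/mol in eight cases of ten, with a median of +5.6 kcal/mol; this step, one of those counted, lies over that span. With a further step of this class in hand, add 5.6 kcal/mol to the value at B3LYP-D3(BJ)/def2-SVP, and the result estimates that step's reaction energy at B3LYP-D3(BJ)/def2-TZVP; 0.8 kcal/mol is the margin, that span's farthest reach from its median; it is the shift's spread that the margin measures: how near either level comes to the true value is another matter. On this step: -94.6 kcal/mol plus 5.6 kcal/mol gives -89.0 kcal/mol, where B3LYP-D3(BJ)/def2-TZVP gives -87.8 kcal/mol, 1.2 kcal/mol away, outside the margin. B3LYP-D3(BJ)/def2-TZVP puts this step's reaction energy too high: on the same geometries ωB97M-V/def2-TZVP gives -97.0 kcal/mol.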